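`C[C:4](=[O:3])[C@H:9](c1ccccn1)[SiH:8](C)C>>C/[C:4]([O:3][SiH:8](C)C)=[CH:9]\c1ccccn1`

`C[C:4](=[O:3])[C@H:9](c1cccnc1)[SiH:8](C)C>>C/[C:4]([O:3][SiH:8](C)C)=[CH:9]\c1cccnc1`

Each of the two reactions drawn here, read from left to right, is a 1,3-shift of a silyl group from carbon to oxygen.

The single change between the two structures is the ring position through which the pyridyl group is attached. In the 2-pyridyl member the ring carbon bonded to C9 is also bonded to the ring nitrogen; in the 3-pyridyl member one ring carbon stands between that attachment point and the nitrogen. Everything else is shared. Each reactant is a ketone: C4 carries a methyl group, a double bond to O3 and a single bond to C9. C9 is a stereocentre bearing one hydrogen, the pyridyl ring and Si8, the silicon of a dimethylsilyl group, which also carries one hydrogen. In both members the Si8-O3 bond forms and the Si8-C9 bond breaks; C4-O3 drops to a single bond and C9-C4 rises to a double bond. The changed group sits directly on C9, an atom of the breaking bond, and its ring nitrogen is no reacting atom. Each product is a silyl enol ether: O3 bears the dimethylsilyl group, C4 keeps its methyl group, and C9 keeps its hydrogen and the pyridyl ring.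

A barrier means, for both members, the height above the reactant at its lowest located minimum; the barriers are given in electronic energy, all of them at B3LYP-D3(BJ)/def2-SVP; no structure is optimised anew in the solvent model: the geometries are the gas-phase ones; no lower barrier is named where the two lie within 1.0 kcal/mol. The 2-pyridyl member's barrier stands at 27.0 kcal/mol and the 3-pyridyl member's at 29.7 kcal/mol in the gas phase, a gap of 2.7 kcal/mol with the 2-pyridyl member as the lower. The 2-pyridyl member comes to a barrier of 27.5 kcal/mol in a conductor-like polarizable continuum model of toluene, the 3-pyridyl member to one of 29.6 kcal/mol; between the two lies a gap of 2.1 kcal/mol, the 2-pyridyl member being the lower. Going from the gas phase to the conductor-like model of toluene, the barrier of the 2-pyridyl member moves by +0.5 kcal/mol, that of the 3-pyridyl member by -0.1 kcal/mol; with its sign, as the 3-pyridyl member's barrier less the 2-pyridyl member's, the gap reads +2.7 kcal/mol and then +2.1 kcal/mol: a move of 0.6 kcal/mol. Among 150 counted pairs that 150 reactions of the class form, a single barrier moves by a median of 0.4 kcal/mol, the gap of a pair by a median of 0.3 kcal/mol, signs left aside; eight of ten gaps stay within 0.6 kcal/mol; 98 of the pairs have a gap that is called in the gas phase: in the conductor-like model of toluene the order is kept in 92 of these, turned round in none and too close to call in 6; this pair is among those counted. With a further pair of the class in view, carry the gap over from the gas phase to the conductor-like model of toluene unchanged and allow 0.6 kcal/mol, which covers eight cases of ten; a barrier by itself moves by 0.4 kcal/mol in the median, more than a gap (0.3 kcal/mol) but less than twice as far; none of these numbers says how accurate the continuum model is. This pair's gap moves by 0.6 kcal/mol, within the allowance of 0.6 kcal/mol; the pair's order holds: the 2-pyridyl member has the lower barrier in the gas phase and in the conductor-like model of toluene.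

How often such an estimate holds was counted on some computed cases of the class; for further cases it may hold less often.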